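`O=[C:9](O[CH2:3][CH:1]=O)[NH2:6]`

Four atoms carry every change in this step, and at the saddle point they close into a ring: C3, C9, N6 and C1. The starting molecule is `O=[C:9](O[CH2:3][CH:1]=O)[NH2:6]`. In it the methylene carbon C3 is bonded to the aldehyde carbon C1, and the carbamate carbon C9 holds the amino nitrogen N6. An oxygen atom links C3 and C9.

What has to happen to these four atoms? Reading the products `O=[C:9]1O[CH2:3]1` and `O=[CH:1][NH2:6]` against the starting molecule answers it. C3-C1 breaks and C9-N6 breaks. C3-C9 forms, and with the linking oxygen this gives a three-membered ring in the one product. N6-C1 forms, and the amino group now stands on the aldehyde carbon in the other product. Two partners have been exchanged across the four atoms.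

Where do the structures come from? The saddle point and the minima on both sides were optimised at B3LYP-D3(BJ)/def2-SVP in the gas phase. Every other level named below is a single point on these structures.

How are the energies counted? Throughout, energies are given in electronic energy at B3LYP-D3(BJ)/def2-SVP in the gas phase, unless something else is named, and a barrier is counted from the minimum at the reactant end of the path.

How high is the climb to the four-atom ring, and what does each of the three levels make of it? Computed level by level, keeping the structures of the saddle point and of the minima on both sides as B3LYP-D3(BJ)/def2-SVP gave them, the barrier in electronic energy above the minimum at the reactant end of the path in the gas phase is 78.1 kcal/mol at B3LYP-D3(BJ)/def2-SVP, 78.7 kcal/mol at B3LYP/def2-SVP and 78.4 kcal/mol at ωB97M-V/def2-TZVP.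

What does the exchange cost between the two ends of the path? The geometry's own level yields a reaction energy in electronic energy between the minima at the two ends of the path at B3LYP-D3(BJ)/def2-SVP in the gas phase that comes to 21.8 kcal/mol. With the dispersion term left out, the calculation finds a reaction energy in electronic energy between the minima at the two ends of the path at B3LYP/def2-SVP//B3LYP-D3(BJ)/def2-SVP in the gas phase that comes to 20.0 kcal/mol. The third level returns a reaction energy in electronic energy between the minima at the two ends of the path at ωB97M-V/def2-TZVP//B3LYP-D3(BJ)/def2-SVP in the gas phase that comes to 22.6 kcal/mol.

How wide is the distance between each single-point barrier and that of the geometry's own level? For the one that keeps the basis set, set against B3LYP-D3(BJ)/def2-SVP, B3LYP/def2-SVP//B3LYP-D3(BJ)/def2-SVP moves the barrier, counted from the minimum at the reactant end of the path, by 0.6 kcal/mol, which counts as about the same, both in electronic energy in the gas phase. For the other, set against B3LYP-D3(BJ)/def2-SVP, ωB97M-V/def2-TZVP//B3LYP-D3(BJ)/def2-SVP moves the barrier, counted from the minimum at the reactant end of the path, by 0.2 kcal/mol, which counts as about the same, both in electronic energy in the gas phase.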